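Which fold of the ring does this rearrangement go through, chair or boat, and how high is the barrier on each path?

Let us take it slowly and begin with the drawing of the reactant, `COc1cccc(/[CH:6]=[CH:5]\[O:2][CH2:3][CH:8]=[CH2:4])c1`. C6 carries a phenyl ring with a methoxy group in the meta position, and it also carries one hydrogen. C6 is double-bonded to C5, and C5 is bonded to O2. The aryl ring and O2 stand cis across that double bond. O2 carries a chain of three carbons, C3, C8 and C4, with a double bond between C8 and C4. These three carbons bear hydrogens alone, with no substituent on any of them. Read along the molecule, C6, C5, O2, C3, C8 and C4 are six atoms in a row, with a double bond at each end.

Now put the two sides next to each other: `COc1cccc(/[CH:6]=[CH:5]\[O:2][CH2:3][CH:8]=[CH2:4])c1>>COc1cccc([C@@H:6]([CH2:4][CH:8]=[CH2:3])[CH:5]=[O:2])c1`. C6-C4 forms and O2-C3 breaks. C5-O2 rises to a double bond, the carbonyl of an aldehyde, and C3-C8 rises to a double bond. C6-C5 drops to a single bond, and C8-C4 drops to a single bond as well. The aryl ring stays on C6, which now also bears the aldehyde carbon C5 and the allyl chain.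

Where, then, is the fork? Both paths make and break the very same bonds and reach the same product, `C=CC[C@@H](C=O)c1cccc(OC)c1`. They go by name: one is the boat path, the other the chair path. At each transition state the reacting atoms form a ring of six atoms. On the boat path these lie roughly as in the boat form of cyclohexane, and on the chair path roughly as in the chair form.

What should one expect from the structures alone? The forecaster reasoned that the two three-atom halves would lie staggered in the chair and eclipsed in the boat. The forecaster argued that the aryl group on C6 would reinforce the preference for the chair. It reasoned that the aryl ring would act on both paths about equally. The forecaster expected that the chair path would have the lower barrier. It judged that the gap would be the usual one for a chair and boat pair with one substituent at a terminus.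

For the energies, unless something else is named, barriers are counted from the reactant at its lowest located minimum and given in electronic energy, in the gas phase, at ωB97M-V/def2-TZVP//B3LYP-D3(BJ)/def2-SVP. On the order of the two paths, the blind forecast that the chair path would have the lower barrier holds: the barrier in electronic energy above the reactant at its lowest located minimum at ωB97M-V/def2-TZVP//B3LYP-D3(BJ)/def2-SVP in the gas phase on the boat path, 36.8 kcal/mol, is higher than that on the chair path, 32.4 kcal/mol. Now the size of the gap. The blind forecast of 4.0 kcal/mol for the gap by which the chair path would lie below the other, both barriers taken in electronic energy above the reactant at its lowest located minimum at ωB97M-V/def2-TZVP//B3LYP-D3(BJ)/def2-SVP in the gas phase, came out 0.4 kcal/mol too small, which counts as a hit.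

The chair path is favoured over the boat path, of the paths computed, and the barrier in electronic energy above the reactant at its lowest located minimum at ωB97M-V/def2-TZVP//B3LYP-D3(BJ)/def2-SVP in the gas phase of the chair path lies 4.4 kcal/mol below that of the boat path. Beside these stands a second comparison: the barrier in electronic energy above the reactant at its lowest located minimum at B3LYP-D3(BJ)/def2-SVP in the gas phase on the boat path, 29.9 kcal/mol, is higher than that on the chair path, 26.7 kcal/mol. For the step as a whole, the reaction energy in electronic energy between the reactant and the product, each at its lowest located minimum at ωB97M-V/def2-TZVP//B3LYP-D3(BJ)/def2-SVP in the gas phase on the boat path, -14.1 kcal/mol, and that on the chair path, -14.1 kcal/mol, are about the same.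

What do the two transition states look like? The boat saddle point has 2.55 Å for C6-C4 and 2.10 Å for O2-C3 at the boat transition state. The chair saddle point has 2.46 Å for C6-C4 and 2.00 Å for O2-C3 at the chair transition state.

The bond orders are of Wiberg's kind, in the IAO basis, at B3LYP-D3(BJ)/def2-SVP. How far has each bond come on its way to the product? For the forming bond, the share of its change in bond order that C6-C4 has made at the boat transition state, 25%, and that at the chair transition state, 26%, are about the same. For the breaking bond, the share of its change in bond order that O2-C3 has made at the chair transition state, 60%, is smaller than that at the boat transition state, 67%. Within each path, at the boat transition state, O2-C3 is further along than C6-C4, and at the chair transition state, C6-C4 is less advanced than O2-C3. The transition state is central in both paths.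

And the C6-C4 distance at the transition state, does it go along with the barrier?

In this pair the lower barrier in electronic energy above the reactant at its lowest located minimum at ωB97M-V/def2-TZVP//B3LYP-D3(BJ)/def2-SVP in the gas phase goes with the shorter C6-C4 distance at the transition state.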